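`CC(C)/[CH:2]=[S+:5]/[O-:6].C1CC([CH:7]=[CH2:1])C1`

An isopropyl group sits on C2 of the sulfine `CC(C)/[CH:2]=[S+:5]/[O-:6]`, and C2 also carries one hydrogen. In the same molecule, C2 is double-bonded to S5, which has a formal positive charge, and S5 is bonded to O6, which has a formal negative charge. A cyclobutyl group sits on C7 of the alkene `C1CC([CH:7]=[CH2:1])C1`, and C7 also carries one hydrogen; the other alkene carbon, C1, is a methylene end. The product is `CC(C)[C@@H:2]1[S:5][O:6][C@@H:7](C2CCC2)[CH2:1]1`. The step drawn here, read from left to right, is a 1,3-dipolar cycloaddition of a sulfine (a thiocarbonyl oxide) to an alkene. This sulfine has two forms, and this step starts from the one with the larger group on carbon across from the oxygen; its barrier and reaction energy count from that form alone. Two bonds form: C2-C1 forms between the sulfine carbon and the methylene end of the alkene, and O6-C7 forms between the oxygen and the alkene carbon bearing the cyclobutyl group. The C2-S5 double bond drops to a single bond, and the C1-C7 double bond drops to a single bond. The product has no formal charges. Its ring has five atoms, in the sequence C2, S5, O6, C7, C1, and C2 and C7 are its two stereocentres. Barriers are told in electronic energy, at B3LYP-D3(BJ)/def2-SVP; nothing was optimised in a solvent model: the gas-phase geometries are kept, and the energy in such a model is computed on them as they are; barriers are heights above the separated molecules. This step's barrier is 7.3 kcal/mol in the gas phase and 8.3 kcal/mol in a conductor-like polarizable continuum model of toluene; that makes a shift of +1.0 kcal/mol. Among the steps counted for the class, 492 in all, the shift of the barrier has +1.3 kcal/mol as its median and +0.7 kcal/mol to +1.9 kcal/mol as the span of eight in ten; this step belongs to those counted and lies within that span. Where a further step of this class comes in, its barrier in the gas phase plus 1.3 kcal/mol stands for the one in the conductor-like model of toluene; the margin on that is 0.6 kcal/mol (so far does the span reach from its median); that margin is on the change of medium alone. Carried out on this step, the rule gives 7.3 kcal/mol plus 1.3 kcal/mol, that is 8.6 kcal/mol; the barrier computed in the conductor-like model of toluene is 8.3 kcal/mol; the two lie 0.3 kcal/mol apart, inside the margin; had nothing been added, 1.0 kcal/mol would lie between the two. Oxidised sulfur needs a larger basis than def2-SVP. With the geometries unchanged, a better level, ωB97M-V/def2-TZVP, gives this step a gas-phase barrier of 18.2 kcal/mol.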